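The bonds that have to be made and broken are named by the atom labels of `N#Cc1ccc(-[c:3]2[n:9][n:1][n:4](-c3ccccc3)[n:6]2)cc1>>N#Cc1ccc([C:3]#[N+:6][N-:4]c2ccccc2)cc1.[N:9]#[N:1]`. The step drawn here, read from left to right, is a loss of dinitrogen from a 2-substituted tetrazole to a nitrile imine. The reactant `N#Cc1ccc(-[c:3]2[n:9][n:1][n:4](-c3ccccc3)[n:6]2)cc1` has a five-membered ring of one carbon and four nitrogen atoms, in which C3 is bonded to N9 and to N6, N9 to N1, N1 to N4, and N4 to N6. Two of these ring bonds break, C3-N9 and N4-N1, and the drawing has no bond forming between atoms not already bonded. N9 and N1, the adjacent pair cut out of the ring by those two breaks, leave as `[N:9]#[N:1]`, and N1-N9 is drawn there as a triple bond. The three remaining ring atoms make up the open chain of `N#Cc1ccc([C:3]#[N+:6][N-:4]c2ccccc2)cc1`, in the order C3, N6, N4. The reactant is drawn with no formal charge on any atom. In the open chain, C3-N6 is drawn as a triple bond, with a formal positive charge on N6 and a formal negative charge on N4. C3 carries a phenyl ring with a cyano group in the para position, and it has no hydrogen. N4 carries an unsubstituted phenyl ring. N6, N9 and N1 carry no substituent. As its zero a barrier has the reactant at its lowest located minimum; every structure stays as optimised in the gas phase; a solvent model changes the energy alone; the level is B3LYP-D3(BJ)/def2-SVP throughout, and the kind of energy is electronic. This step's barrier is 38.9 kcal/mol in the gas phase and 39.6 kcal/mol in a conductor-like polarizable continuum model of toluene, a shift of +0.7 kcal/mol with the change of medium. Across the 274 steps counted in this class, the shift of the barrier has +1.7 kcal/mol as its median and +0.6 kcal/mol to +2.0 kcal/mol as the span of eight in ten; this step belongs to those counted and lies within that span. Should a further step of the class come up, the barrier in the gas phase plus 1.7 kcal/mol serves as the estimate of the one in the conductor-like model of toluene; that estimate has a margin of 1.1 kcal/mol (so far does the span reach from its median); the margin speaks of the shift alone and leaves open whether the continuum model is right; the margin of this class is larger than half of its median shift (1.1 kcal/mol against 1.7 kcal/mol): in eight of ten counted steps the barrier shifts the same way, by +0.6 kcal/mol at one end and +2.0 kcal/mol at the other. Carried out on this step, the rule gives 38.9 kcal/mol plus 1.7 kcal/mol, that is 40.6 kcal/mol; computed in the conductor-like model of toluene, the barrier is 39.6 kcal/mol; the two lie 1.0 kcal/mol apart, inside the margin; with nothing added the gap would be 0.7 kcal/mol: on this step the rule does worse than leaving the barrier as it is.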